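Notes for later, starting from the drawing: `[CH2:3]=[S+:6][O-:4].O=C/[CH:8]=[CH:1]/c1ccco1>>O=C[C@H:8]1[O:4][S:6][CH2:3][C@@H:1]1c1ccco1`. In the aldehyde, the alkene carbon C1 carries the furan ring, bonded through the ring carbon next to the furan oxygen, and its neighbour C8 carries the formyl group. The C1-C8 double bond is drawn trans, with one hydrogen on each of its carbons. The other partner has no substituents at all: C3 is a bare methylene end, double-bonded to S6, and S6 carries O4. As drawn, S6 bears a formal plus charge and O4 a formal minus charge. That makes a chain of three atoms, C3-S6-O4, with C3 and O4 as its two ends, and the alkene offers two carbons to meet those ends.

Now the right-hand side. In the product, C3 is bonded to C1 and O4 is bonded to C8, so the methylene end has gone to the furan-bearing carbon and the oxygen to the formyl-bearing carbon. Reading around the new ring gives C8, O4, S6, C3, C1 and back to C8: a ring of five atoms, with sulfur and oxygen as neighbours. So C3-C1 forms and O4-C8 forms. C3-S6 drops to a single bond, and C1-C8 drops to a single bond. S6-O4 is drawn single on both sides, and the formal charges on S6 and O4 are gone from the product. The formyl group and the furan ring come through as drawn, now as substituents on C8 and C1, and both of these ring carbons are drawn as stereocentres.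

All of this happens in one reaction step. Its transition state is exo, with the formyl group s-cis to the reacting double bond beside it, and there the reacting atoms form a ring of five atoms. How high is this saddle point?

Energies are electronic, at B3LYP-D3(BJ)/def2-SVP; the barrier is counted from the complex of the two partners; each number in a solvent rests on single points at the gas-phase geometries and is set against the gas phase; 0.5 kcal/mol or less counts as about the same. For this step the calculation gives a barrier of 16.3 kcal/mol in the gas phase. With the conductor-like model, acetonitrile raises the barrier by 0.8 kcal/mol; toluene raises it by 0.4 kcal/mol: the second counts as about the same as in the gas phase. With SMD, acetonitrile lowers the barrier by 0.2 kcal/mol; toluene lowers it by 0.2 kcal/mol: both count as about the same as in the gas phase. Between the conductor-like model and SMD the barrier differs most for acetonitrile: by 1.0 kcal/mol, SMD's being the lower. The charges are IAO charges. The labelled atoms are C3, S6 and O4 of the sulfur partner and C1 and C8 of the alkene; at them C3-C1 and O4-C8 form, C3-S6 and C1-C8 drop to single bonds, and S6-O4 is the bond between sulfur and oxygen, drawn single on both sides. At the transition state the labelled atoms bear 0.53 e less charge, signs aside, than at the reactant end of the path. Take 100 steps computed alike whose labelled atoms bear over 0.10 e less charge, signs aside, at the transition state: acetonitrile in the conductor-like model lowers the barrier in 31 of them, leaves it about the same in 35 and raises it in 34; this step is among the 34 with the higher barrier; in SMD acetonitrile leaves this step's barrier about the same. A basis as small as def2-SVP describes oxidised sulfur poorly. This step's gas-phase barrier is better taken from ωB97M-V/def2-TZVP, which on the same geometries gives 23.6 kcal/mol.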